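I start with the structures. In `C/[N:4]=[C:9](\C)[O:1][c:2]1cccc(OC)c1` the six-membered ring carries a methoxy group, and meta to it stands C2, which bears O1. O1 is bonded to C9. C9 carries a methyl group and a double bond to N4, and N4 carries a methyl group of its own. In `COc1ccc[c:2]([N:4](C)[C:9](C)=[O:1])c1` N4 stands on C2, and C9 is a carbonyl carbon with O1 as its oxygen. Now I list the changes. C2-N4 forms. C2-O1 breaks. O1-C9 rises to a double bond. C9-N4 drops to a single bond. The methoxy group and the two methyl groups stay where they are.

As drawn, from left to right, this step is a Chapman rearrangement.

I fix the structures now. The saddle point and the minima on both sides were optimised at B3LYP-D3(BJ)/def2-SVP in the gas phase. Every other level I use is a single point on those same structures. How high is the barrier for this exchange at C2? How much energy lies between the two sides? How far do both numbers differ from level to level?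

Barriers are counted from the reactant at its lowest located minimum; unless something else is named they are given in electronic energy, in the gas phase, at B3LYP-D3(BJ)/def2-SVP. I begin at the level of the geometry itself. The calculation gives a barrier of 41.4 kcal/mol in electronic energy above the reactant at its lowest located minimum at B3LYP-D3(BJ)/def2-SVP in the gas phase. For the two sides I note a reaction energy in electronic energy between the separate, relaxed molecules of the two sides at B3LYP-D3(BJ)/def2-SVP in the gas phase that comes to -21.1 kcal/mol.

Now the others, one name after another, and one basis set after another within a name. The step then shows a barrier of 41.5 kcal/mol in electronic energy above the reactant at its lowest located minimum at B3LYP/def2-SVP//B3LYP-D3(BJ)/def2-SVP in the gas phase. Beside that barrier I place a reaction energy in electronic energy between the separate, relaxed molecules of the two sides at B3LYP/def2-SVP//B3LYP-D3(BJ)/def2-SVP in the gas phase that comes to -18.9 kcal/mol. Set against B3LYP-D3(BJ)/def2-SVP, B3LYP/def2-SVP//B3LYP-D3(BJ)/def2-SVP moves the barrier, counted from the reactant at its lowest located minimum, by 0.1 kcal/mol, which counts as about the same, both in electronic energy in the gas phase.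

Now the basis set changes, and I find a barrier of 41.3 kcal/mol in electronic energy above the reactant at its lowest located minimum at B3LYP/6-31G(d)//B3LYP-D3(BJ)/def2-SVP in the gas phase. For the two sides I write down a reaction energy in electronic energy between the separate, relaxed molecules of the two sides at B3LYP/6-31G(d)//B3LYP-D3(BJ)/def2-SVP in the gas phase that comes to -18.2 kcal/mol. Set against B3LYP-D3(BJ)/def2-SVP, B3LYP/6-31G(d)//B3LYP-D3(BJ)/def2-SVP moves the barrier, counted from the reactant at its lowest located minimum, by 0.1 kcal/mol, which counts as about the same, both in electronic energy in the gas phase.

A new name comes up, and with it a barrier of 42.5 kcal/mol in electronic energy above the reactant at its lowest located minimum at M06-2X/6-311+G(d,p)//B3LYP-D3(BJ)/def2-SVP in the gas phase. Beside it goes a reaction energy in electronic energy between the separate, relaxed molecules of the two sides at M06-2X/6-311+G(d,p)//B3LYP-D3(BJ)/def2-SVP in the gas phase that comes to -21.6 kcal/mol. Set against B3LYP-D3(BJ)/def2-SVP, M06-2X/6-311+G(d,p)//B3LYP-D3(BJ)/def2-SVP raises the barrier, counted from the reactant at its lowest located minimum, by 1.1 kcal/mol, both in electronic energy in the gas phase.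

Its second basis set brings a barrier of 42.9 kcal/mol in electronic energy above the reactant at its lowest located minimum at M06-2X/def2-TZVP//B3LYP-D3(BJ)/def2-SVP in the gas phase. The two sides come with a reaction energy in electronic energy between the separate, relaxed molecules of the two sides at M06-2X/def2-TZVP//B3LYP-D3(BJ)/def2-SVP in the gas phase that comes to -20.3 kcal/mol. Set against B3LYP-D3(BJ)/def2-SVP, M06-2X/def2-TZVP//B3LYP-D3(BJ)/def2-SVP raises the barrier, counted from the reactant at its lowest located minimum, by 1.5 kcal/mol, both in electronic energy in the gas phase.

One name remains, and the same structures yield a barrier of 38.4 kcal/mol in electronic energy above the reactant at its lowest located minimum at PBE0-D3(BJ)/def2-TZVP//B3LYP-D3(BJ)/def2-SVP in the gas phase. I pair that barrier with a reaction energy in electronic energy between the separate, relaxed molecules of the two sides at PBE0-D3(BJ)/def2-TZVP//B3LYP-D3(BJ)/def2-SVP in the gas phase that comes to -21.6 kcal/mol. Set against B3LYP-D3(BJ)/def2-SVP, PBE0-D3(BJ)/def2-TZVP//B3LYP-D3(BJ)/def2-SVP lowers the barrier, counted from the reactant at its lowest located minimum, by 3.0 kcal/mol, both in electronic energy in the gas phase.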